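The step as drawn is `C/[N+:6]([CH2-:8])=[CH:3]/[C:5](C)=O.C/[CH:9]=[CH:7]/C>>C[N:6]1[CH2:8][C@H:7](C)[C@@H:9](C)[C@H:3]1[C:5](C)=O`. C3 carries a hydrogen and an acetyl group and is tied to N6 by a double bond. N6 also carries a methyl group and C8, a methylene end with the formal negative charge. Across from them, C9 and C7 each hold one methyl group and one hydrogen, and a double bond joins the two. As drawn, from left to right, this step is a 1,3-dipolar cycloaddition of an azomethine ylide to an alkene. Two new bonds form, C3-C9 and C8-C7, and C9-C7 and C3-N6 each drop to a single bond. The product is a five-membered ring with one nitrogen in it.

How high is the pass between these two ends? And when a chemist quotes that height, which kind of energy is meant, and where does the count begin? Energies are given in electronic energy at ωB97M-V/def2-TZVP//B3LYP-D3(BJ)/def2-SVP in the gas phase and a barrier is counted from the separated molecules, unless something else is named. For this pair the calculation arrives at a barrier that comes to 8.9 kcal/mol above the separated molecules, in electronic energy at ωB97M-V/def2-TZVP//B3LYP-D3(BJ)/def2-SVP in the gas phase.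

That is the bare electronic figure, the first rung of a ladder. The second rung brings in the zero-point energy, with a barrier that comes to 10.6 kcal/mol above the separated molecules, in electronic energy with zero-point energy at ωB97M-V/def2-TZVP//B3LYP-D3(BJ)/def2-SVP in the gas phase. Enthalpy stands on the third rung, where the computed value is a barrier that comes to 9.8 kcal/mol above the separated molecules, in enthalpy at ωB97M-V/def2-TZVP//B3LYP-D3(BJ)/def2-SVP in the gas phase. Then comes free energy, and the same saddle point now carries a barrier that comes to 23.3 kcal/mol above the separated molecules, in free energy (harmonic, 1 atm) at ωB97M-V/def2-TZVP//B3LYP-D3(BJ)/def2-SVP in the gas phase.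

The soft vibrations can be handled another way. The treatment of low modes after Grimme gives each vibration an entropy between that of a harmonic oscillator and that of a free rotor, closer to the rotor the softer the vibration, while zero-point energy and enthalpy stay harmonic. Handled like this, the saddle point stands at a barrier that comes to 23.7 kcal/mol above the separated molecules, in free energy (low modes after Grimme, 1 atm) at ωB97M-V/def2-TZVP//B3LYP-D3(BJ)/def2-SVP in the gas phase.

One rung remains, the standard state. The harmonic treatment now gives a barrier that comes to 21.4 kcal/mol above the separated molecules, in free energy (harmonic, 1 M) at ωB97M-V/def2-TZVP//B3LYP-D3(BJ)/def2-SVP in the gas phase. With the low modes treated as above, the calculation reaches a barrier that comes to 21.8 kcal/mol above the separated molecules, in free energy (low modes after Grimme, 1 M) at ωB97M-V/def2-TZVP//B3LYP-D3(BJ)/def2-SVP in the gas phase.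

Every figure up to here starts from the separated molecules. What happens to the count if the two partners first settle into a complex? Starting from that complex, the electronic figure is a barrier that comes to 14.0 kcal/mol above the complex of the two partners, in electronic energy at ωB97M-V/def2-TZVP//B3LYP-D3(BJ)/def2-SVP in the gas phase. The matching free-energy figure is a barrier that comes to 16.5 kcal/mol above the complex of the two partners, in free energy (low modes after Grimme, 1 M) at ωB97M-V/def2-TZVP//B3LYP-D3(BJ)/def2-SVP in the gas phase.

How far apart do the two starting points lie? Counted from the complex of the two partners the barrier in electronic energy at B3LYP-D3(BJ)/def2-SVP in the gas phase is 6.6 kcal/mol higher than counted from the separated molecules. One caution: in a basis of this size each partner borrows the other's basis functions once the two are close, which lowers the complex and the transition state by a few kcal/mol against the separated molecules (basis-set superposition).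

Where does the step lead once the ring has closed? The path ends with a reaction energy of -40.1 kcal/mol between the minima at the two ends of the path, in electronic energy at B3LYP-D3(BJ)/def2-SVP in the gas phase. The second figure is a reaction energy of -47.1 kcal/mol between the minima at the two ends of the path, in electronic energy at ωB97M-V/def2-TZVP//B3LYP-D3(BJ)/def2-SVP in the gas phase.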